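Here is the problem we put on the board: `[H]/[N:6]=[CH:2]/C.C[C:8](O)([OH:3])[CH2:7]N>>C[C:8](O)=[O:3].C[CH:2]([NH2:6])[CH2:7]N`. How high is the barrier, and which of the two new bonds, N6-H3 or C2-C7, is further along at the transition state? The convention for the answer is the following. The RGD1 data set reports no path followed from this saddle point at a DFT level; it assigned the saddle point to this reaction with a trained classifier. The saddle point and the energies are the set's: electronic energies at B3LYP-D3/TZVP in the gas phase, each side as the set optimised it, each molecule on its own. Ours, at B3LYP-D3(BJ)/def2-SVP on the set's geometries, are the bond orders (Wiberg, IAO basis) and the IAO charges.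

We read the structures. One reactant is the imine `[H]/[N:6]=[CH:2]/C`, with a double bond between C2 and N6. The other is `C[C:8](O)([OH:3])[CH2:7]N`, where C8 bears a methyl group, two hydroxyl groups and the methylene carbon C7, which bears the amino group. In the products, C7 is bonded to C2, and the former H3 sits on N6. We list the changes: C2-C7 forms, N6-H3 forms, C7-C8 breaks, H3-O3 breaks. Between the drawn structures C8-O3 rises to a double bond, giving the acid, and C2-N6 drops to a single bond, giving the diamine. The atoms C2, N6, H3, O3, C8 and C7 close a ring of six at the transition state.

What does that ring look like? The optimised saddle point has C2-C7 at 2.68 Å and N6-H3 at 1.05 Å and C7-C8 at 2.26 Å and H3-O3 at 1.61 Å at the transition state. Which of the new bonds has come further? On the bond orders, the bond order of N6-H3 at the transition state, 0.74, is larger than that of C2-C7, 0.23. As shares of the change, N6-H3 has made 80% of its change in bond order at the transition state, and C2-C7 has made 24% of its change in bond order. And the two breaking bonds? There the bond order of H3-O3 at the transition state, 0.15, is smaller than that of C7-C8, 0.39. Where does the saddle point stand overall? We find that on average the four forming and breaking bonds stand at 62% of their change in bond order at the transition state, and the transition state is late.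

How high is the climb? The calculation gives a barrier above the separate reactants that comes to 53.7 kcal/mol. And the reaction energy? Computed for this reaction is a reaction energy that comes to -15.1 kcal/mol. For the way back we read a reverse barrier of 68.9 kcal/mol above the separate products.

The answer: a barrier of 53.7 kcal/mol above the separate reactants at B3LYP-D3/TZVP; N6-H3 further along than C2-C7 at the transition state. A second calculation, at the more reliable ωB97M-V/def2-TZVP//B3LYP-D3(BJ)/def2-SVP and with each molecule at its lowest located minimum, gives this step a forward barrier of 68.1 kcal/mol.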